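How far along its path does the saddle point of this dioxazolone's loss of carbon dioxide lie, and where does that stand among steps of its class?

Let us start at the reactant end of the path, with every bond still as drawn, and write the whole step down: `O=[c:6]1[o:8][n:9][c:3](-[c:4]2cc(F)cc(F)c2)[o:1]1>>O=[C:6]=[O:8].Fc1cc(F)c[c:4]([N:9]=[C:3]=[O:1])c1`. The step drawn here, read from left to right, is a loss of carbon dioxide from a dioxazolone to an isocyanate (the Lossen type).

The reactant, `O=[c:6]1[o:8][n:9][c:3](-[c:4]2cc(F)cc(F)c2)[o:1]1`, is a dioxazolone, and its five-membered ring runs through C6, O8, N9, C3 and O1. Walk round that ring one atom at a time. C6 is the carbonyl carbon: it carries the exocyclic oxygen and is joined to both ring oxygens, O8 and O1. O8 links C6 to the ring nitrogen, N9. N9 carries no substituent as drawn, and it is joined by the ring's double bond to C3. C3 is bonded to O1 and also carries the aryl group, which is attached through C4. That aryl group is a phenyl ring with two fluorine atoms, each meta to C4. Neither fluorine stands on a reacting atom, and C4 itself bears none.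

Now look across to the right-hand side, where two molecules stand. One is carbon dioxide, `O=[C:6]=[O:8]`, made of C6, O8 and the former carbonyl oxygen. The other is the isocyanate, `[O:1]=[C:3]=[N:9][c:4]1cc(F)cc(F)c1`, a chain of N9, C3 and O1 with the aryl group on N9.

Getting from one side to the other takes three broken bonds and one new bond. N9-O8 breaks, and the ring opens at the nitrogen. C6-O1 breaks, and that cut separates the carbon dioxide unit from the remaining atoms. C4-C3 breaks, and C4-N9 forms as a new bond, so the aryl group has changed its point of attachment from the carbon C3 to the neighbouring nitrogen N9. Two other bonds stay in place and change in order. O8-C6 rises to a double bond, which gives carbon dioxide its second carbon-oxygen double bond. C3-O1 rises to a double bond, which completes the isocyanate. All six changes belong to the same step, with one saddle point on the path between its two ends.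

At B3LYP-D3(BJ)/def2-SVP in the gas phase: electronic energies, counted from the minimum at the reactant end of the path; a bond's progress is the share made of its change in Wiberg bond order between the path's two ends. The barrier comes to 42.7 kcal/mol, the reaction energy to -46.9 kcal/mol. At the saddle point C4-N9 measures 2.16 Å (bond order 0.15), C4-C3 measures 1.53 Å (bond order 0.85), N9-O8 measures 1.92 Å (bond order 0.35) and C6-O1 measures 2.21 Å (bond order 0.16). 46%: so far, on the mean, the four forming and breaking bonds have come at the saddle point; over 239 steps of the class, computed alike, the median is 45%, and the middle eight tenths run from 44% to 46%: this step lies at the upper edge of that span, within a point of its end. Up to a reaction energy of -46.1 kcal/mol, their median, these steps make up the more downhill half, with saddle points at a median of 45%; the other half at 45%: within a point of each other: in this class the two halves do not part; this step is of the more downhill half. Its class beside two others computed alike, in the order of their median reaction energies; each gives that median and the median of how far the bonds have come at the saddle points: this step's class, 239 steps: -46.1 kcal/mol, 45%; a hetero-Diels-Alder reaction of a heterodiene with an alkene, 153 steps: -28.7 kcal/mol, 36%; a cheletropic loss of carbon monoxide from a cyclic ketone to a diene, 386 steps: +28.9 kcal/mol, 58%. On a next step of this step's class allow for one point to either side of the class's median: eight of ten or more of its steps lie within that.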